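Which bonds change in the step `CC[C:2]1=[CH:6][C:4](=O)[C:3]1(C)C>>CC[C:2]([CH:6]=[C:4]=O)=[C:3](C)C`, and what barrier belongs to it?

In the reactant `CC[C:2]1=[CH:6][C:4](=O)[C:3]1(C)C`, two methyl groups sit on C3, an ethyl group on C2, a single hydrogen on C6 and a carbonyl oxygen on C4. The step drawn here, read from left to right, is an electrocyclic ring opening of a cyclobutenone to a vinylketene.

The reactant is drawn as a four-membered ring of carbon atoms that holds one carbon-carbon double bond and one ketone carbonyl group. Around that ring the atoms run C2, C6, C4, C3 and back to C2. C2 and C6 carry the ring double bond, and the ethyl group is the one substituent on C2. C6 is the one ring atom that bears a hydrogen, and it stands between C2 and the carbonyl carbon C4. C3 is the quaternary ring carbon: it bears its two methyl groups and is joined by single bonds to C2 and to C4.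

In this step no new bond forms between atoms that were apart, and one bond is lost. C4-C3 breaks, and this opens the ring. C4-C6 rises to a double bond. C2-C3 rises to a double bond. C6-C2 drops to a single bond. The carbon-oxygen double bond at C4 is drawn the same on both sides.

The product `CC[C:2]([CH:6]=[C:4]=O)=[C:3](C)C` is an open chain with no ring: C4 now bears just the oxygen and C6, which holds on to its hydrogen, and C3, with both methyl groups, now stands doubly bonded to C2, which holds the ethyl group.

Counted from the reactant at its lowest located minimum: electronic energies, gas phase, geometries from B3LYP-D3(BJ)/def2-SVP throughout. -1.1 kcal/mol: by so much this step's barrier moves from B3LYP-D3(BJ)/def2-SVP, 28.6 kcal/mol, to B3LYP-D3(BJ)/def2-TZVP, 27.5 kcal/mol. Among the 578 steps of its class computed alike the median move is -1.3 kcal/mol; between -2.1 kcal/mol and -0.7 kcal/mol lie eight of ten: this step lies inside that span. In eight of ten or more of these steps the class's median, added to the barrier at B3LYP-D3(BJ)/def2-SVP, gave the barrier at B3LYP-D3(BJ)/def2-TZVP to within 0.8 kcal/mol: on a next step of the class computed alike allow for that much. For this step the sum is 27.3 kcal/mol and the barrier at B3LYP-D3(BJ)/def2-TZVP 27.5 kcal/mol: 0.2 kcal/mol apart, within the allowance.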